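`COC(=O)OC(C)(C)[C:1]#[CH:2].C[S:8][OH:9]>>COC(=O)OC(C)(C)/[CH:1]=[CH:2]/[S@:8](C)=[O:9]`

`CCC(=O)C(C)(C)[C:1]#[CH:2].C[S:8][OH:9]>>CCC(=O)C(C)(C)/[CH:1]=[CH:2]/[S@:8](C)=[O:9]`

The two reactions shown share their class: either one, taken from left to right as drawn, is a syn addition of a sulfenic acid to an alkyne over five centres, giving the vinyl sulfoxide.

In the methoxycarbonyloxy member and the propanoyl member alike, the left-hand side holds the same sulfenic acid, with a methyl group on S8 and H9 on O9. Beside it stands a terminal alkyne whose triple bond joins C1 to the end carbon C2. The right-hand side of each reaction holds one molecule, a vinyl sulfoxide. It has two bonds that the left-hand side lacks, C1-H9 and C2-S8, and O9-H9 is gone. C1-C2, a triple bond on the left-hand side, is a double bond on the right-hand side. The sulfur-oxygen bond, single on the left-hand side, is drawn double on the right-hand side. The one group that is changed stands on the carbon bonded to C1, a carbon that also carries two methyl groups. In the methoxycarbonyloxy member it is the methoxycarbonyloxy group, attached to this carbon through oxygen; in the propanoyl member it is the propanoyl group, attached through its carbonyl carbon. On the left-hand side and on the right-hand side alike, the group sits one carbon away from C1, an atom whose bonds change.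

Only the kind of energy changes; level and medium stay B3LYP-D3(BJ)/def2-SVP and the gas phase; one definition serves both members: right-hand side less left-hand side, taken between the separate, relaxed molecules of the two sides; the structures of reactants and products were optimised once, at B3LYP-D3(BJ)/def2-SVP, and their harmonic frequencies come from that level too; a difference of 1.0 kcal/mol or less is too close to call; above that, the lower reaction energy is the more negative or less positive one; in the zero-point-corrected energy each molecule's electronic energy is raised by the zero-point energy of its harmonic vibrations.

The reaction energies in electronic energy are -29.5 kcal/mol (the methoxycarbonyloxy member) and -25.5 kcal/mol (the propanoyl member), so that the methoxycarbonyloxy member lies 4.0 kcal/mol lower.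

The methoxycarbonyloxy member has a reaction energy of -26.7 kcal/mol in the zero-point-corrected energy, the propanoyl member one of -22.6 kcal/mol; the difference comes to 4.1 kcal/mol, and the lower value belongs to the methoxycarbonyloxy member.

The difference, the propanoyl member's reaction energy less the methoxycarbonyloxy member's, is what a formal exchange would cost or give: the propanoyl member's reaction forwards together with the methoxycarbonyloxy member's backwards.

The methoxycarbonyloxy member's reaction energy shifts by +2.8 kcal/mol between electronic energy and the zero-point-corrected energy; the propanoyl member's shifts by +2.9 kcal/mol: the difference goes from +4.0 kcal/mol to +4.1 kcal/mol, a change of 0.1 kcal/mol.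

From 172 reactions of this class 217 pairs were formed and counted: a pair's difference changes by a median of 0.1 kcal/mol, against 2.9 kcal/mol for a reaction energy alone, both as sizes; in eight pairs out of ten the change is 0.2 kcal/mol or less; of 144 pairs with a lower member in electronic energy, that member is still the lower in the zero-point-corrected energy in 143, the other one in none, and the call is too close in 1; this pair is part of that count.

Looking ahead to the next pair of this class, take the difference as it stands in electronic energy and use that value in the zero-point-corrected energy: eight pairs out of ten stay within 0.2 kcal/mol; the ranking is kept in 143 of 144 ranked pairs; for a single reaction energy the median shift is 2.9 kcal/mol, two times the difference's 0.1 kcal/mol or more; the 0.2 kcal/mol reflects how the differences scatter, not how accurate the harmonic treatment is.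

This pair: a change of 0.1 kcal/mol in the difference, within the 0.2 kcal/mol that covers eight pairs in ten; the ranking is the same both times: the methoxycarbonyloxy member lies lower in electronic energy and in the zero-point-corrected energy.

How often such an estimate holds was counted on some computed cases of the class; for further cases it may hold less often.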